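How high is the barrier of the step below, and how does its number vary with the kind of energy, the level and the medium?

In `c1ccc([C:9]#[N+:8][S-:2])cc1` the phenyl ring sits on C9, N8 stands between C9 and S2, and S2 is the end of the chain. In `CCOC[C:5]#[CH:6]` the ethoxymethyl group sits on C5, and C6 carries one hydrogen. The step as drawn is `c1ccc([C:9]#[N+:8][S-:2])cc1.CCOC[C:5]#[CH:6]>>CCOC[c:5]1[s:2][n:8][c:9](-c2ccccc2)[cH:6]1`. As drawn, from left to right, this step is a 1,3-dipolar cycloaddition of a nitrile sulfide to an alkyne. Two bonds form, C9-C6 and S2-C5. The product carries a five-membered ring of sulfur, nitrogen and three carbons.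

The forecaster reasoned that the alkyne carried no strongly polarizing substituent, so that orbital matching would be only moderate. Bending toward the saddle point should cost the dipole some phenyl conjugation. The forecaster expected the sulfur's bond to the substituted carbon to make the barrier slightly higher than in the other orientation. For the overall energy, the forecaster reasoned that two strong sigma bonds would replace two pi bonds. It reasoned that the high-energy dipole should add to the exothermicity.

Now to the barrier itself. Energies are given in electronic energy at ωB97M-V/def2-TZVP//B3LYP-D3(BJ)/def2-SVP in the gas phase and a barrier is counted from the separated molecules, unless something else is named. The calculation finds a barrier that comes to 10.5 kcal/mol in electronic energy above the separated molecules at ωB97M-V/def2-TZVP//B3LYP-D3(BJ)/def2-SVP in the gas phase. The blind forecast of 21.0 kcal/mol for the barrier in electronic energy above the separated molecules at ωB97M-V/def2-TZVP//B3LYP-D3(BJ)/def2-SVP in the gas phase was 10.5 kcal/mol too high.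

With zero-point energy included, the step shows a barrier that comes to 11.0 kcal/mol in electronic energy with zero-point energy above the separated molecules at ωB97M-V/def2-TZVP//B3LYP-D3(BJ)/def2-SVP in the gas phase. In enthalpy, it shows a barrier that comes to 10.9 kcal/mol in enthalpy above the separated molecules at ωB97M-V/def2-TZVP//B3LYP-D3(BJ)/def2-SVP in the gas phase. With harmonic vibrations, the free energy brings a barrier that comes to 21.9 kcal/mol in free energy (harmonic, 1 atm) above the separated molecules at ωB97M-V/def2-TZVP//B3LYP-D3(BJ)/def2-SVP in the gas phase. The treatment of low modes after Grimme gives each vibration an entropy between that of a harmonic oscillator and that of a free rotor, closer to the rotor the softer the vibration, while zero-point energy and enthalpy stay harmonic. That treatment leaves a barrier that comes to 23.6 kcal/mol in free energy (low modes after Grimme, 1 atm) above the separated molecules at ωB97M-V/def2-TZVP//B3LYP-D3(BJ)/def2-SVP in the gas phase. The standard state is the remaining choice, and the harmonic treatment then gives a barrier that comes to 20.0 kcal/mol in free energy (harmonic, 1 M) above the separated molecules at ωB97M-V/def2-TZVP//B3LYP-D3(BJ)/def2-SVP in the gas phase. The low-mode treatment then gives a barrier that comes to 21.7 kcal/mol in free energy (low modes after Grimme, 1 M) above the separated molecules at ωB97M-V/def2-TZVP//B3LYP-D3(BJ)/def2-SVP in the gas phase.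

The geometries now stay fixed while the method varies. Level after level on the same structures (the saddle point and the minima on both sides, from B3LYP-D3(BJ)/def2-SVP), the barrier in electronic energy above the separated molecules in the gas phase reads 6.3 kcal/mol at B3LYP-D3(BJ)/def2-SVP, 5.9 kcal/mol at B3LYP-D3(BJ)/6-31G(d), 11.4 kcal/mol at M06-2X/6-311+G(d,p), 7.7 kcal/mol at PBE0-D3(BJ)/def2-TZVP and 10.5 kcal/mol at ωB97M-V/def2-TZVP. Set against the geometry's own level, going from B3LYP-D3(BJ)/def2-SVP to B3LYP-D3(BJ)/6-31G(d)//B3LYP-D3(BJ)/def2-SVP, in electronic energy in the gas phase, moves the barrier, counted from the separated molecules, by 0.4 kcal/mol: the two values count as about the same. Next, going from B3LYP-D3(BJ)/def2-SVP to PBE0-D3(BJ)/def2-TZVP//B3LYP-D3(BJ)/def2-SVP, in electronic energy in the gas phase, raises the barrier, counted from the separated molecules, by 1.4 kcal/mol. The remaining comparison is that going from B3LYP-D3(BJ)/def2-SVP to M06-2X/6-311+G(d,p)//B3LYP-D3(BJ)/def2-SVP, in electronic energy in the gas phase, raises the barrier, counted from the separated molecules, by 5.1 kcal/mol.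

The continuum models come last. To begin, at B3LYP-D3(BJ)/def2-SVP, in electronic energy, a conductor-like polarizable continuum model of toluene in place of the gas phase raises the barrier, counted from the separated molecules, by 1.3 kcal/mol. Then, at B3LYP-D3(BJ)/def2-SVP, in electronic energy, the SMD (solvation model based on density) continuum model of toluene in place of the gas phase raises the barrier, counted from the separated molecules, by 2.1 kcal/mol. Beside these, at B3LYP-D3(BJ)/def2-SVP, in electronic energy, a conductor-like polarizable continuum model of acetonitrile in place of the gas phase raises the barrier, counted from the separated molecules, by 2.4 kcal/mol. Finally, at B3LYP-D3(BJ)/def2-SVP, in electronic energy, the SMD (solvation model based on density) continuum model of acetonitrile in place of the gas phase raises the barrier, counted from the separated molecules, by 2.7 kcal/mol.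

What remains is where the step leads. The step shows a reaction energy of -85.9 kcal/mol in electronic energy between the separate, relaxed molecules of the two sides at ωB97M-V/def2-TZVP//B3LYP-D3(BJ)/def2-SVP in the gas phase. The blind forecast of -62.0 kcal/mol for the reaction energy in electronic energy between the separate, relaxed molecules of the two sides at ωB97M-V/def2-TZVP//B3LYP-D3(BJ)/def2-SVP in the gas phase was 23.9 kcal/mol too high. The path ends with a reaction energy of -81.5 kcal/mol in electronic energy between the minima at the two ends of the path at ωB97M-V/def2-TZVP//B3LYP-D3(BJ)/def2-SVP in the gas phase. The same path carries a reaction energy of -74.2 kcal/mol in electronic energy between the minima at the two ends of the path at B3LYP-D3(BJ)/def2-SVP in the gas phase.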